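At the reactant end of the path stands `OC[C:9]12C[CH:4]1[C:1](O)=[N:6]2`, with every bond still as drawn. C9 carries the hydroxymethyl group and is shared by two small rings. One is a three-membered carbon ring made of C9, C4 and an unlabelled methylene carbon. The other is a four-membered ring that runs from C9 through C4 and C1 to N6 and back to C9. C1 bears a hydroxyl group and is drawn with a double bond to N6. The bond common to both rings is C9-C4.

The product is `OC[C:9]1=[N:6][C:1](O)=[CH:4]C1`, a single five-membered ring. Reading one drawing against the other gives the list of changes. C9-C4 breaks. C1-C4 rises to a double bond, C1-N6 drops to a single bond, and C9-N6 rises to a double bond. The methylene carbon keeps its bonds to C9 and to C4, so both small rings open into one ring when the shared bond goes. Of the reacting atoms, C9 and C4 form a ring of three atoms with that methylene carbon, a spectator, at the transition state.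

Several questions are open. How does the energy stand as C9-C4 stretches? Where on the path does the transition state lie? Do the four bonds change in one sweep or in separate phases? How high is the barrier?

Two conventions are needed for what comes next. For the energies, the level is B3LYP-D3(BJ)/def2-SVP in the gas phase and the energies are given in electronic energy, unless something else is named; a barrier is counted from the minimum at the reactant end of the path. For the bonding, the bond orders are of Wiberg's kind, in the IAO basis and the charges are IAO charges.

The quantity to watch along the path is the shared bond of the two rings, its length and its bond order. In the middle of the stretch the molecule looks like this: 50% into the stretch of the path in which the bonds change, the electronic energy at B3LYP-D3(BJ)/def2-SVP in the gas phase stands at 12.6 kcal/mol above the minimum at the reactant end of the path; C9-C4 is 1.74 Å long (bond order 0.70). The next thing to ask of this bond is where its change reaches the midpoint, and in the calculation C9-C4 is half changed at 73% of the stretch of the path in which the bonds change. As for the saddle point, the transition state lies at 88% of that stretch. On the scale of bond progress, judged by how far the bond changes have come, the transition state is late. On the question of sequence, along the path the bonds change in one stage.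

The height of the climb is then the remaining number. The path itself yields a 20.2 kcal/mol barrier in electronic energy above the minimum at the reactant end of the path at B3LYP-D3(BJ)/def2-SVP in the gas phase. A single-point energy on the same geometries gives a 22.3 kcal/mol barrier in electronic energy above the minimum at the reactant end of the path at ωB97M-V/def2-TZVP//B3LYP-D3(BJ)/def2-SVP in the gas phase.

What remains is the product side of the saddle point, where the distance between C9 and C4 and what is left of their bond order are again the things to look at. Close to the end of the stretch, 98% into the stretch of the path in which the bonds change, the electronic energy at B3LYP-D3(BJ)/def2-SVP in the gas phase stands at 18.9 kcal/mol above the minimum at the reactant end of the path; C9-C4 is 2.03 Å long (bond order 0.15).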